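Two carbon-carbon bonds have to be made between `O=[C:1]=[C:6](F)F` and `C[C:9]#[C:3]C#N`: C1 and C6 of the fluorinated molecule must each bond to one of C3 and C9 of the other molecule. C6 carries the two fluorine atoms and C1 carries the oxygen, while C9 carries the methyl group and C3 carries the cyano group. In the drawn products, C6-C1 drops to a single bond, and the triple bond C9-C3 becomes a double bond. Each product as drawn holds a four-membered ring.

The fork lies in the pairing of these atoms. On the lighter-group carbon to carbonyl carbon path, `O=[C:1]=[C:6](F)F.C[C:9]#[C:3]C#N>>C[C:9]1=[C:3](C#N)[C:6](F)(F)[C:1]1=O`, C6-C3 and C1-C9 form, giving `CC1=C(C#N)C(F)(F)C1=O`. On the heavier-group carbon to carbonyl carbon path, `O=[C:1]=[C:6](F)F.C[C:9]#[C:3]C#N>>C[C:9]1=[C:3](C#N)[C:1](=O)[C:6]1(F)F`, C6-C9 and C1-C3 form, giving `C[C:9]1=[C:3](C#N)[C:1](=O)[C:6]1(F)F`. The two names go by the group on the carbon that bonds to C1: the methyl group in the one pairing, the cyano group in the other.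

Three questions are open. How far has each new bond come at each transition state? What barrier does each path have, and can the two be told apart by it? What separates the two transition states?

Progress along a path needs a scale, and the bond orders are of Wiberg's kind, in the IAO basis and the charges are IAO charges, at B3LYP-D3(BJ)/def2-SVP. Following the methyl-side pairing to its saddle point, C6-C3 has made 9% of its change in bond order at the transition state of the lighter-group carbon to carbonyl carbon path, and C1-C9 has made 34% of its change in bond order. The cyano-side pairing has its own two bonds: C6-C9 has made 13% of its change in bond order at the transition state of the heavier-group carbon to carbonyl carbon path, and C1-C3 has made 38% of its change in bond order.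

Energies come next, and here the level is ωB97M-V/def2-TZVP//B3LYP-D3(BJ)/def2-SVP in the gas phase, energies are told in electronic energy and a barrier is measured from the separated molecules, save where something else is named. For the two saddle points, the calculation finds that the barrier in electronic energy above the separated molecules at ωB97M-V/def2-TZVP//B3LYP-D3(BJ)/def2-SVP in the gas phase on the lighter-group carbon to carbonyl carbon path, 13.0 kcal/mol, and that on the heavier-group carbon to carbonyl carbon path, 13.8 kcal/mol, are about the same. Set side by side, the barrier in electronic energy above the separated molecules at ωB97M-V/def2-TZVP//B3LYP-D3(BJ)/def2-SVP in the gas phase of the heavier-group carbon to carbonyl carbon path and that of the lighter-group carbon to carbonyl carbon path lie 0.8 kcal/mol apart, which counts as about the same. On the verdict, the lighter-group carbon to carbonyl carbon path and the heavier-group carbon to carbonyl carbon path lie too close to name a winner.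

What, then, distinguishes the two transition states? The new bonds come up for comparison within each path: at the transition state of the lighter-group carbon to carbonyl carbon path, C6-C3 is less advanced than C1-C9, and at the transition state of the heavier-group carbon to carbonyl carbon path, C6-C9 is less advanced than C1-C3. As for the position of the saddle points along their paths, the transition state is early in both paths.

How is charge spread over the reacting carbons? At the carbonyl carbon, the charge on C1 at the transition state of the lighter-group carbon to carbonyl carbon path, 0.26 e, and that at the transition state of the heavier-group carbon to carbonyl carbon path, 0.27 e, are about the same. The fluorinated carbon carries 0.41 e on C6 at the transition state of the lighter-group carbon to carbonyl carbon path and 0.39 e on C6 at the transition state of the heavier-group carbon to carbonyl carbon path. At the atoms of the former triple bond, the lighter-group carbon to carbonyl carbon path shows 0.06 e on C9 at the transition state of the lighter-group carbon to carbonyl carbon path and -0.03 e on C3. The heavier-group carbon to carbonyl carbon path shows -0.08 e on C3 at the transition state of the heavier-group carbon to carbonyl carbon path and 0.13 e on C9.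

And the two products? The reaction energy in electronic energy between the separate, relaxed molecules of the two sides at ωB97M-V/def2-TZVP//B3LYP-D3(BJ)/def2-SVP in the gas phase on the lighter-group carbon to carbonyl carbon path, -69.4 kcal/mol, and that on the heavier-group carbon to carbonyl carbon path, -70.2 kcal/mol, are about the same.

How far does the gap between the barriers hang on the method? The barrier in electronic energy above the separated molecules at B3LYP-D3(BJ)/def2-SVP in the gas phase on the lighter-group carbon to carbonyl carbon path, 6.8 kcal/mol, is lower than that on the heavier-group carbon to carbonyl carbon path, 9.5 kcal/mol.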